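Step to keep straight: `COC(=O)c1ccc([C:5]#[N+:2][CH-:7][C:3](C(F)(F)F)=[O:4])cc1>>COC(=O)c1ccc(-[c:5]2[n:2][cH:7][c:3](C(F)(F)F)[o:4]2)cc1`. As drawn, from left to right, this step is a ring closure of a C-acyl nitrile ylide to an oxazole. The bond to make is C5-O4, and the drawing breaks none outright. Along the chain, C5-N2 drops from a triple to a double bond, C7-C3 rises to a double bond, and C3-O4 drops to a single bond. Now the reactant, atom by atom. It is one neutral molecule built on a benzene ring with two groups para to each other. One is the methyl ester group, and the other is the chain that starts at C5. C5 has two neighbours, the ring carbon and N2, and N2 carries the formal positive charge. N2 is singly bonded to C7, a carbon with one hydrogen and the formal negative charge. C7 is singly bonded to C3, the carbonyl carbon, which also bears a trifluoromethyl group. O4 is the carbonyl oxygen on C3 and has no other neighbour. The two atoms of the new bond are the two ends of a chain of five atoms: C5, N2, C7, C3 and O4. Closing C5-O4 gives a five-membered ring of those same five atoms. In the product, C5 bears the benzene ring and is bonded to both N2 and O4, C3 bears the trifluoromethyl group, C7 bears its hydrogen, and the formal charges on N2 and C7 are gone. The two barriers told here count from the reactant at its lowest located minimum; in this class one molecule passes through the saddle point; all at B3LYP-D3(BJ)/def2-SVP, geometries and harmonic frequencies too, as an ideal gas at 298.15 K and 1 atm. The Gibbs free energy of activation is the electronic barrier plus the changes in zero-point energy and thermal enthalpy, plus the entropy term, which is minus the temperature times the change in entropy. This step's barrier: 1.4 kcal/mol in electronic energy, 2.9 kcal/mol in free energy; the correction is +1.5 kcal/mol. 54 steps of the class are counted: their median correction is +0.9 kcal/mol, and four of five run from 0.0 kcal/mol to +1.6 kcal/mol; this step's correction lies inside that range. An estimate for a further step of the class: its electronic barrier and 0.9 kcal/mol on top, give or take 0.9 kcal/mol; at least four counted steps in five bear that out. Here: 1.4 kcal/mol plus 0.9 kcal/mol makes 2.3 kcal/mol, against 2.9 kcal/mol computed: 0.6 kcal/mol apart, inside the margin.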